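`O=c1o[cH:3][c:6](C(F)(F)F)[cH:8][cH:1]1.[CH:5]#[CH:4]>>O=C1O[C@@H:3]2[C:6](C(F)(F)F)=[CH:8][C@H:1]1[CH:5]=[CH:4]2`

`O=c1o[cH:3][c:6](C(F)(F)F)[cH:8][cH:1]1.CC(C)(C)[C:4]#[CH:5]>>CC(C)(C)[C:4]1=[CH:5][C@H:1]2C(=O)O[C@@H:3]1[C:6](C(F)(F)F)=[CH:8]2`

The two reactions drawn here belong to one class: read from left to right, each is a Diels-Alder reaction of a 2-pyrone with an alkyne.

The two structures differ at one atom: C4 of the alkyne carries a hydrogen in the hydrogen member and a tert-butyl group in the tert-butyl member. C4 is itself a reacting atom, one that gains a bond. The alkyne is ethyne in the hydrogen member and a terminal alkyne in the tert-butyl member. The other partner is the same pyrone in both reactions, a six-membered ring of five carbons and one oxygen, with a carbonyl group in the ring and a trifluoromethyl group as its substituent. In the labelled ring, C3 is bonded to the ring oxygen, C1 to the carbonyl carbon, and the trifluoromethyl group stands on C6, between C3 and C8. The diene unit runs through C1, C8, C6 and C3, with C1 and C3 as its ends.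

In both reactions two bonds form, C1-C5 and C3-C4, and no bond breaks as drawn. C1-C8 and C6-C3 drop to single bonds, C8-C6 rises to a double bond, and the triple bond C5-C4 drops to a double bond. Each product is a bicyclic lactone with C1 and C3 as bridgeheads. They are joined by the ester bridge, by the C8-C6 bridge with its trifluoromethyl group, and by the C5-C4 bridge, where C4 bears the tert-butyl group in the tert-butyl member.

No lower barrier is named where the two lie within 1.0 kcal/mol; both members' barriers are counted from the separated molecules; no structure is optimised anew for either level: the geometries are those of B3LYP-D3(BJ)/def2-SVP; electronic energy and the gas phase apply to every barrier here.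

At B3LYP/def2-SVP one finds a barrier of 25.4 kcal/mol for the hydrogen member and of 29.0 kcal/mol for the tert-butyl member, a gap of 3.6 kcal/mol with the hydrogen member as the lower.

At B3LYP-D3(BJ)/def2-SVP the barrier is 18.4 kcal/mol for the hydrogen member and 17.6 kcal/mol for the tert-butyl member, a gap of 0.8 kcal/mol: too close to call.

From B3LYP/def2-SVP to B3LYP-D3(BJ)/def2-SVP the hydrogen member's barrier moves by -7.0 kcal/mol and the tert-butyl member's by -11.4 kcal/mol; the tert-butyl member's barrier less the hydrogen member's makes a gap of +3.6 kcal/mol before the change and of -0.8 kcal/mol after, a move of 4.4 kcal/mol.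

With 533 pairs of 315 reactions of this class counted, 9.3 kcal/mol is the median size of a barrier's move and 0.9 kcal/mol that of a gap's; eight of ten gaps move by 2.0 kcal/mol or less; 329 of the pairs have a gap that is called at B3LYP/def2-SVP: at B3LYP-D3(BJ)/def2-SVP the order is kept in 238 of these, turned round in 6 and too close to call in 85; this pair is among those counted.

With a further pair of the class in view, the gap at B3LYP-D3(BJ)/def2-SVP is usually found within 2.0 kcal/mol of the gap at B3LYP/def2-SVP; a single barrier is another matter: its median move, 9.3 kcal/mol, is at least twice the gap's, 0.9 kcal/mol; these numbers leave aside how near either level comes to the truth.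

With 4.4 kcal/mol, the move of this pair's gap lies beyond the allowance of 2.0 kcal/mol; the pair's order, called at B3LYP/def2-SVP, comes too close to call at B3LYP-D3(BJ)/def2-SVP.

How often such an estimate holds was counted on some computed cases of the class; for further cases it may hold less often.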